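This case begins at the reactant end of the path, with the closed ring on the left of the equation: `CC[C@@:7]1(c2cccc(Cl)c2)[CH2:8][C:5](=O)[O:9]1>>CC[C:7](c1cccc(Cl)c1)=[CH2:8].O=[C:5]=[O:9]`. As drawn, from left to right, this step is a loss of carbon dioxide from a beta-lactone ([2+2] cycloreversion to an alkene). The molecule on the left holds a four-membered ring. Going round that ring, one meets C7, C8, C5 and O9. C7 is a quaternary carbon: it carries an ethyl group and an aryl ring with chlorine at a meta position, and it is bonded to C8 and to O9 within the ring. C8 is a methylene carbon between C7 and C5. C5 is the carbonyl carbon, with its exocyclic oxygen, and O9 is the ring oxygen that joins C5 back to C7.

Comparing the two sides of the equation shows which bonds must change. C8-C5 breaks, and C7-O9 breaks. C8-C7 rises to a double bond, which gives the alkene with its methylene end at C8. O9-C5 rises to a double bond, and C5, O9 and the exocyclic oxygen leave as carbon dioxide. The ethyl group and the aryl ring stay on C7 on both sides of the equation.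

The drawings leave three questions open. Where along the path does the transition state lie? Do the two ring bonds that break go together, or one after the other? And how high is the barrier?

The two bonds to watch are C8-C5 and C7-O9, which stand opposite each other in the ring. The level is B3LYP-D3(BJ)/def2-SVP in the gas phase and the energies are given in electronic energy, unless something else is named; a barrier is counted from the minimum at the reactant end of the path. Bond orders are Wiberg bond orders in the IAO basis and charges are IAO charges. For this pair of opposite ring bonds, at 1% of the stretch of the path in which the bonds change the electronic energy at B3LYP-D3(BJ)/def2-SVP in the gas phase is 8.1 kcal/mol above the minimum at the reactant end of the path, with C8-C5 at 1.51 Å (bond order 0.94), C7-O9 at 1.64 Å (0.79).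

The next place to look is the top of the climb. The transition state comes at 55% of the stretch of the path in which the bonds change, and judged by how far the bond changes have come, the transition state is central. At that saddle point, at 55% of the stretch of the path in which the bonds change the electronic energy at B3LYP-D3(BJ)/def2-SVP in the gas phase is 32.4 kcal/mol above the minimum at the reactant end of the path, with C8-C5 at 1.73 Å (bond order 0.63), C7-O9 at 2.23 Å (0.15). This summit corresponds to a barrier in electronic energy above the minimum at the reactant end of the path at B3LYP-D3(BJ)/def2-SVP in the gas phase that comes to 32.4 kcal/mol. Beside it stands a barrier in electronic energy above the minimum at the reactant end of the path at ωB97M-V/def2-TZVP//B3LYP-D3(BJ)/def2-SVP in the gas phase that comes to 38.4 kcal/mol.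

That leaves the question of sequence for the two ring bonds. In the calculation, along the path C7-O9 changes before C8-C5. C7-O9 reaches half of its change at 37% of the stretch of the path in which the bonds change, and C8-C5 reaches half of its change at 63% of that stretch. The path has a single stage.

Further on, the same pair of bonds comes into view again: at 97% of the stretch of the path in which the bonds change the electronic energy at B3LYP-D3(BJ)/def2-SVP in the gas phase is 8.3 kcal/mol above the minimum at the reactant end of the path, with C8-C5 at 2.24 Å (bond order 0.10), C7-O9 at 2.46 Å (0.01). At 97% of that stretch the path is not yet at its end: the energy there lies 21.9 kcal/mol above the minimum at the product end of the path. The step carries a -13.6 kcal/mol reaction energy in electronic energy between the minima at the two ends of the path at B3LYP-D3(BJ)/def2-SVP in the gas phase.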